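Begin with what the drawing holds: `C[N-:3][N+:9]#[C:7]c1ccccc1.CO[C:1]#[CH:8]>>CO[c:1]1[n:3](C)[n:9][c:7](-c2ccccc2)[cH:8]1`. In `C[N-:3][N+:9]#[C:7]c1ccccc1`, N3 carries a methyl group and the formal negative charge, N9 next to it carries the formal positive charge, and C7, triply bonded to N9, bears a phenyl ring. In `[CH:8]#[C:1]OC`, C1 carries a methoxy group through its oxygen, and C8, at the other end of the triple bond, carries a hydrogen. Two bonds form, C7-C8 and N3-C1. C7 thus meets the end of the alkyne that bears the hydrogen, and N3 meets the end that bears the methoxy group. The atoms N3, N9, C7, C8 and C1 make up the ring of five atoms at the transition state.

As drawn, from left to right, this step is a 1,3-dipolar cycloaddition of a nitrile imine to an alkyne.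

How high is the barrier of this step? From which zero, in which kind of energy, at which level and in which medium is that number meant? What becomes of it on the same geometries at other levels, and what becomes of it once a continuum solvent surrounds the structures?

The level is ωB97M-V/def2-TZVP//B3LYP-D3(BJ)/def2-SVP in the gas phase, the energies are given in electronic energy and a barrier is counted from the complex of the two partners, unless something else is named. The saddle point of this step has, in the calculation, a 13.5 kcal/mol barrier at ωB97M-V/def2-TZVP//B3LYP-D3(BJ)/def2-SVP in the gas phase, in electronic energy, above the complex of the two partners.

That is one number for one saddle point. The optimised structures can stay as they are while the energy is evaluated anew with other functionals and basis sets. The barrier in electronic energy above the complex of the two partners in the gas phase, always with the saddle point and the minima on both sides as optimised at B3LYP-D3(BJ)/def2-SVP, comes to 11.3 kcal/mol at B3LYP-D3(BJ)/def2-SVP, 10.5 kcal/mol at B3LYP-D3(BJ)/6-31G(d), 10.5 kcal/mol at PBE0-D3(BJ)/def2-SVP and 13.5 kcal/mol at ωB97M-V/def2-TZVP. One of these levels also supplied the geometries, and it serves as the reference for the next two comparisons. With B3LYP-D3(BJ)/def2-SVP as the reference, B3LYP-D3(BJ)/6-31G(d)//B3LYP-D3(BJ)/def2-SVP moves the barrier, counted from the complex of the two partners, by no more than 0.8 kcal/mol, in electronic energy in the gas phase: the two values count as about the same. With B3LYP-D3(BJ)/def2-SVP as the reference, PBE0-D3(BJ)/def2-SVP//B3LYP-D3(BJ)/def2-SVP moves the barrier, counted from the complex of the two partners, by no more than 0.8 kcal/mol, in electronic energy in the gas phase: the two values count as about the same.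

The remaining variation is the surrounding medium, with two continuum models for each of two solvents. The first solvent comes with its two models: going from the gas phase to a conductor-like polarizable continuum model of acetonitrile at B3LYP-D3(BJ)/def2-SVP, in electronic energy, moves the barrier, counted from the complex of the two partners, by 0.1 kcal/mol: the two values count as about the same, and going from the gas phase to the SMD (solvation model based on density) continuum model of acetonitrile at B3LYP-D3(BJ)/def2-SVP, in electronic energy, moves the barrier, counted from the complex of the two partners, by 0.2 kcal/mol: the two values count as about the same. Then comes the second solvent: going from the gas phase to a conductor-like polarizable continuum model of toluene at B3LYP-D3(BJ)/def2-SVP, in electronic energy, moves the barrier, counted from the complex of the two partners, by 0.1 kcal/mol: the two values count as about the same, and going from the gas phase to the SMD (solvation model based on density) continuum model of toluene at B3LYP-D3(BJ)/def2-SVP, in electronic energy, moves the barrier, counted from the complex of the two partners, by 0.4 kcal/mol: the two values count as about the same.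

The path ends in `CO[c:1]1[cH:8][c:7](-c2ccccc2)[n:9][n:3]1C`, where the ring of five atoms is closed, with the methoxy group on C1, the methyl group on N3 and the phenyl ring on C7. The step has a reaction energy of -112.7 kcal/mol at B3LYP-D3(BJ)/def2-SVP in the gas phase, in electronic energy, between the minima at the two ends of the path. The same path has a reaction energy of -117.5 kcal/mol at ωB97M-V/def2-TZVP//B3LYP-D3(BJ)/def2-SVP in the gas phase, in electronic energy, between the minima at the two ends of the path.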